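In `CCOC(=O)[C@H:2]([CH:1]=[CH2:5])[O:6][C:9](OC)=[CH2:7]` the carbon C2 bears an ethyl ester group, a vinyl group made of C1 and C5, and the oxygen O6. O6 is joined to C9, which carries a methoxy group and the methylene end C7. In the product `CCOC(=O)/[CH:2]=[CH:1]\[CH2:5][CH2:7][C:9](OC)=[O:6]` the ester group stands on the alkene carbon C2, and C9 belongs to a methyl ester. C7-C5 forms and O6-C2 breaks. C9-O6 rises to a double bond and C2-C1 rises to a double bond, while C7-C9 drops to a single bond and C1-C5 drops to a single bond. At the transition state the reacting atoms form a ring of six atoms, in a boat shape, with the carbonyl group of the ethyl ester s-cis to the forming C2-C1 double bond.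

The forecaster reasoned that the methoxy group on C9 should bring the barrier below that of an unsubstituted parent. It reasoned that the ester group on C2 would become conjugated with the new double bond, and that this should help the product and, to a lesser degree, the transition state. The boat shape was expected to cost energy against a chair alternative. The reaction energy was expected to be strongly negative, since the forecaster thought a carbonyl group and a conjugated alkene would outweigh what is given up. The cis alkene was expected to take a little of that back.

For the numbers a convention is needed: energies are given in electronic energy at ωB97M-V/def2-TZVP//B3LYP-D3(BJ)/def2-SVP in the gas phase, unless something else is named, and a barrier is counted from the reactant at its lowest located minimum. For this saddle point the calculation gives a 26.2 kcal/mol barrier in electronic energy above the reactant at its lowest located minimum at ωB97M-V/def2-TZVP//B3LYP-D3(BJ)/def2-SVP in the gas phase. On the height of the climb, the blind forecast of 31.0 kcal/mol for the barrier in electronic energy above the reactant at its lowest located minimum at ωB97M-V/def2-TZVP//B3LYP-D3(BJ)/def2-SVP in the gas phase lies 4.8 kcal/mol over the calculated value. The blind forecast of -24.0 kcal/mol for the reaction energy in electronic energy between the separate, relaxed molecules of the two sides at ωB97M-V/def2-TZVP//B3LYP-D3(BJ)/def2-SVP in the gas phase lies 16.2 kcal/mol over the calculated value.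

The kind of energy comes next. Zero-point energy is the vibrational energy that a molecule keeps even in its lowest vibrational state. With it included, going from electronic energy to electronic energy with zero-point energy at B3LYP-D3(BJ)/def2-SVP in the gas phase lowers the barrier, counted from the reactant at its lowest located minimum, by 1.1 kcal/mol. One kind further, going from electronic energy to enthalpy at B3LYP-D3(BJ)/def2-SVP in the gas phase lowers the barrier, counted from the reactant at its lowest located minimum, by 1.4 kcal/mol. The free energy yields a 25.8 kcal/mol barrier in free energy (harmonic, 1 atm) above the reactant at its lowest located minimum at ωB97M-V/def2-TZVP//B3LYP-D3(BJ)/def2-SVP in the gas phase. With the other treatment of the low modes the result is a 25.4 kcal/mol barrier in free energy (low modes after Grimme, 1 atm) above the reactant at its lowest located minimum at ωB97M-V/def2-TZVP//B3LYP-D3(BJ)/def2-SVP in the gas phase. Changing the standard state leaves a 25.8 kcal/mol barrier in free energy (harmonic, 1 M) above the reactant at its lowest located minimum at ωB97M-V/def2-TZVP//B3LYP-D3(BJ)/def2-SVP in the gas phase.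

The level of theory remains: keeping the structures of the saddle point and of the minima on both sides as B3LYP-D3(BJ)/def2-SVP gave them, the barrier in electronic energy above the reactant at its lowest located minimum in the gas phase is 19.5 kcal/mol at B3LYP-D3(BJ)/def2-SVP, 27.5 kcal/mol at M06-2X/def2-TZVP, 22.2 kcal/mol at PBE0-D3(BJ)/def2-TZVP, 26.3 kcal/mol at ωB97X-D/def2-SVP and 26.2 kcal/mol at ωB97M-V/def2-TZVP. As shifts against the level of the geometry, set against B3LYP-D3(BJ)/def2-SVP, PBE0-D3(BJ)/def2-TZVP//B3LYP-D3(BJ)/def2-SVP raises the barrier, counted from the reactant at its lowest located minimum, by 2.7 kcal/mol, both in electronic energy in the gas phase. Likewise, set against B3LYP-D3(BJ)/def2-SVP, ωB97X-D/def2-SVP//B3LYP-D3(BJ)/def2-SVP raises the barrier, counted from the reactant at its lowest located minimum, by 6.8 kcal/mol, both in electronic energy in the gas phase. Finally, set against B3LYP-D3(BJ)/def2-SVP, M06-2X/def2-TZVP//B3LYP-D3(BJ)/def2-SVP raises the barrier, counted from the reactant at its lowest located minimum, by 8.0 kcal/mol, both in electronic energy in the gas phase.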